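Student: People quote "the barrier" for one saddle point, and I keep meeting different numbers for it; which one is the barrier?

Tutor: Start with the bonds in `O=[C:7]=[C:9](F)F.CC[C:4]#[C:8]c1ccoc1>>CC[C:4]1=[C:8](c2ccoc2)[C:7](=O)[C:9]1(F)F`: C9-C4 and C7-C8 have to form. In the same step C9-C7 drops to a single bond, and the triple bond C8-C4 becomes a double bond. C4 still carries the ethyl group, C8 still carries the furan ring, C7 keeps its oxygen and C9 keeps its two fluorines. The atoms C4, C8, C7 and C9 end up joined in one ring. The step drawn here, read from left to right, is a [2+2] cycloaddition of a ketene with an alkyne to a cyclobutenone.

Two questions are open now. How high is the saddle point on the way from the two separate molecules to that ring? And what becomes of that height when we count it in another kind of energy? Keep one thing in mind throughout: the saddle point stays the same structure, and only the accounting changes.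

We need common ground before any number: the setting, unless another is named: electronic energy, ωB97M-V/def2-TZVP//B3LYP-D3(BJ)/def2-SVP, the gas phase, with a barrier measured from the separated molecules. On that ground the calculation finds a barrier of 3.8 kcal/mol in electronic energy above the separated molecules at ωB97M-V/def2-TZVP//B3LYP-D3(BJ)/def2-SVP in the gas phase. Now we walk through the other kinds of energy, one at a time.

What does zero-point energy do to the height? With it included, the step carries a barrier of 4.2 kcal/mol in electronic energy with zero-point energy above the separated molecules at ωB97M-V/def2-TZVP//B3LYP-D3(BJ)/def2-SVP in the gas phase. At B3LYP-D3(BJ)/def2-SVP in the gas phase, electronic energy with zero-point energy in place of electronic energy moves the barrier, counted from the separated molecules, by 0.4 kcal/mol: the two values count as about the same.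

And enthalpy? Here the step shows a barrier of 3.9 kcal/mol in enthalpy above the separated molecules at ωB97M-V/def2-TZVP//B3LYP-D3(BJ)/def2-SVP in the gas phase. At B3LYP-D3(BJ)/def2-SVP in the gas phase, enthalpy in place of electronic energy moves the barrier, counted from the separated molecules, by 0.1 kcal/mol: the two values count as about the same.

Now the quantity that most people mean when they talk about rates. It is the height of the saddle point once the thermal motion of the molecules at a chosen temperature and pressure is counted in, and transition state theory places it in the exponent of the rate constant. For this step the calculation arrives at a barrier of 16.6 kcal/mol in free energy (harmonic, 1 atm) above the separated molecules at ωB97M-V/def2-TZVP//B3LYP-D3(BJ)/def2-SVP in the gas phase. At B3LYP-D3(BJ)/def2-SVP in the gas phase, free energy (harmonic, 1 atm) in place of electronic energy raises the barrier, counted from the separated molecules, by 12.8 kcal/mol.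

Two choices remain inside the free energy. The treatment of the low modes is the next one, and it gives a barrier of 17.5 kcal/mol in free energy (low modes after Grimme, 1 atm) above the separated molecules at ωB97M-V/def2-TZVP//B3LYP-D3(BJ)/def2-SVP in the gas phase. The standard state is the other, and changing it gives a barrier of 14.7 kcal/mol in free energy (harmonic, 1 M) above the separated molecules at ωB97M-V/def2-TZVP//B3LYP-D3(BJ)/def2-SVP in the gas phase. With both choices made, the step stands at a barrier of 15.6 kcal/mol in free energy (low modes after Grimme, 1 M) above the separated molecules at ωB97M-V/def2-TZVP//B3LYP-D3(BJ)/def2-SVP in the gas phase. At B3LYP-D3(BJ)/def2-SVP in the gas phase, free energy (low modes after Grimme, 1 M) in place of electronic energy raises the barrier, counted from the separated molecules, by 11.8 kcal/mol.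

Where does the step lead, once the ring is closed? The step has a reaction energy that comes to -70.3 kcal/mol in electronic energy between the minima at the two ends of the path at B3LYP-D3(BJ)/def2-SVP in the gas phase. The same path has a reaction energy that comes to -72.4 kcal/mol in electronic energy between the minima at the two ends of the path at ωB97M-V/def2-TZVP//B3LYP-D3(BJ)/def2-SVP in the gas phase.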